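Methyl groups sit on or next to every reacting atom of this step: `C/[N:3]=[CH:6]\C.C[N:9](C)[CH3:2]>>C[N:3]([CH:6](C)[N:9](C)C)[CH3:2]`. By its class are meant the steps of two public data sets, computed anew, that share its pattern of bonds formed, broken and changed in order between the same elements.

What are the two molecules? The one drawn on the left, `C/[CH:6]=[N:3]\C`, is an imine. Its N3 is doubly bonded to C6; N3 carries one methyl group, and C6 carries one methyl group and one hydrogen. The partner, `C[N:9](C)[CH3:2]`, is trimethylamine. Its N9 carries three methyl groups, and the carbon of one of them is C2. Both molecules are neutral as drawn, and neither contains a ring.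

What has to change between them? One methyl group passes from one nitrogen to the other. C2-N9 breaks and C2-N3 forms, and C2 keeps its three hydrogens. N9 takes up a new partner at the imine carbon: N9-C6 is a new bond. C6-N3 drops to a single bond. Two bonds form, one breaks and one changes its order, all in the same step.

Which atoms make up the saddle point's ring? C2, N3, C6 and N9 are the reacting atoms, and at the saddle point they form a ring of four atoms. Around that ring run C2-N3, C6-N3, N9-C6 and C2-N9, the four bonds that change.

What is new in the product? The product is `C[CH:6]([N:3](C)[CH3:2])[N:9](C)C`, and its two new bonds are C2-N3 and N9-C6. C6 now bears two dimethylamino groups, a methyl group and its hydrogen.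

On geometries from B3LYP-D3(BJ)/def2-SVP throughout: electronic energies in the gas phase, with barriers from the separated molecules. 75.5 kcal/mol at M06-2X/def2-TZVP, 74.6 kcal/mol at ωB97M-V/def2-TZVP: this step's barrier moves by -0.9 kcal/mol between the two. The 106 steps of its class computed alike show -0.8 kcal/mol in the median for that change, eight of ten between -1.7 kcal/mol and 0.0 kcal/mol: this step lies inside that span. For a next step of this class computed alike: add the class's median to the barrier at M06-2X/def2-TZVP and allow for 0.9 kcal/mol: in eight of ten or more of these steps the sum lay that near the barrier at ωB97M-V/def2-TZVP. This step's own sum, 74.7 kcal/mol, misses its barrier at ωB97M-V/def2-TZVP by 0.1 kcal/mol: within the allowance; without the median added the miss is 0.9 kcal/mol; this step is one of the 106 steps counted.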